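A blind forecast of this step rests on a narrow base. The forecaster could see the drawn structures, the bonds that change, the level of theory and the medium; it could not see a single energy, length, bond order or charge from the calculation.

The step as drawn is `C[C:5](=[CH2:8])[O:7][CH2:6][C:1]#[C:9]c1ncco1>>C[C:5]([CH2:8][C:9](c1ncco1)=[C:1]=[CH2:6])=[O:7]`.

The step drawn here, read from left to right, is a propargyl Claisen-type [3,3]-sigmatropic rearrangement to an allene.

In the reactant O7 bridges C5 and C6. C5 bears a methyl group and a double bond to the methylene end C8. C6 is a methylene group joined to C1, and C1 is triply bonded to C9, which carries an oxazole ring. In the product the new bond C8-C9 joins the two ends of the chain, and O7-C6 is lost. C5-O7 rises to a double bond, C8-C5 drops to a single bond, and C6-C1 rises to a double bond. C1-C9 drops from a triple to a double bond, which leaves an allene running from C9 through C1 to C6. The atoms C8, C5, O7, C6, C1 and C9 form a ring of six atoms at the transition state.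

From these structures the forecaster reasoned toward a barrier. It reasoned that the methyl group on C5 should be a mild donor and should ease the step a little. It expected the oxazole ring on C9 to conjugate with the alkyne and with the developing allene. The forecaster argued that this delocalisation should lower the barrier relative to an unsubstituted alkyne. It expected the bending of the alkyne and the cutting of the sigma bond to add to the cost. The forecaster concluded that these terms should come to one figure for the barrier. The forecaster pictured a fairly balanced cyclic transition state. It expected the forming C8-C9 contact and the breaking O7-C6 bond each to lie roughly midway between bonded and separated. It reasoned that bond formation and bond cleavage should advance together, so that the transition state would sit centrally along the path.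

Now the calculation. Unless something else is named, barriers are counted from the minimum at the reactant end of the path and given in electronic energy, in the gas phase, at ωB97X-D/def2-TZVP//B3LYP-D3(BJ)/def2-SVP. For this step the climb comes out as a 29.4 kcal/mol barrier in electronic energy above the minimum at the reactant end of the path at ωB97X-D/def2-TZVP//B3LYP-D3(BJ)/def2-SVP in the gas phase. The blind forecast of 27.0 kcal/mol for the barrier in electronic energy above the minimum at the reactant end of the path at ωB97X-D/def2-TZVP//B3LYP-D3(BJ)/def2-SVP in the gas phase turned out 2.4 kcal/mol too low. Across the whole step the calculation gives a reaction energy of -28.4 kcal/mol in electronic energy between the minima at the two ends of the path at ωB97X-D/def2-TZVP//B3LYP-D3(BJ)/def2-SVP in the gas phase.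

Next comes the ring at the saddle point. The forming bond shows a C8-C9 distance of 2.02 Å at the transition state. The forecast of 2.25 Å for C8-C9 turned out 0.23 Å too long. The finished bond has a C8-C9 distance of 1.52 Å at the product end of the path. The breaking bond starts with an O7-C6 distance of 1.41 Å at the reactant end of the path and reaches an O7-C6 distance of 1.53 Å at the transition state. The forecast of 1.95 Å for O7-C6 turned out 0.42 Å too long.

How far have the bonds come? Bond orders are Wiberg bond orders in the IAO basis and charges are IAO charges, at B3LYP-D3(BJ)/def2-SVP. The forming and the breaking bond carry a C8-C9 bond order of 0.42 at the transition state and an O7-C6 bond order of 0.78. Elsewhere in the ring the optimised structure has a C5-O7 bond order of 1.22, a C6-C1 bond order of 1.17 and a C8-C5 bond order of 1.45. Between the alkyne carbons stands a C1-C9 bond order of 2.23.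

The charges sit beside these orders. The methylene end of the double bond has a charge of -0.40 e on C8 at the reactant end of the path and a charge of -0.33 e on C8 at the transition state. The bridging oxygen has a charge of -0.33 e on O7 at the reactant end of the path and a charge of -0.33 e on O7 at the transition state.

As for progress along the path, C8-C9 has made 43% of its change in bond order, and O7-C6 has made 17% of its change in bond order. At the transition state, C8-C9 is further along than O7-C6. Bond formation thus runs ahead of bond cleavage, against the forecast that the two would advance together. The two forming and breaking bonds have made 30% of their change in bond order on average at the transition state, and the step has a synchronicity of 0.58 at the transition state. The path has a single stage. The blind forecast that the transition state would be central does not hold: this is an early transition state.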